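`C=[C:14]=[CH:4][C:8](=[C:12]=[NH:2])[N:5](C)N>>[H]/[N:2]=[C:12](/[C:8]1=[CH:4][C:14]1=C)[N:5](C)N` is the first reaction of this discussion, and `C[C@@H]1[C@H:15]([C:3]#[CH:10])[C@@H:7]1C>>C[C@H]([C-:15]=[C:3]=[CH+:10])[CH2:7]C` is the second. The two share no molecule and no atom label. The drawings show connectivity and formal charges; they say nothing about how the changes are ordered in time.

What goes into the first reaction is `C=[C:14]=[CH:4][C:8](=[C:12]=[NH:2])[N:5](C)N`, an open chain. Its carbon skeleton begins with an allene: a terminal methylene group is doubly bonded to C14, and C14 is doubly bonded to C4, which carries one hydrogen. C4 is singly bonded to C8. C8 is the crossing point of the molecule. Besides C4 it holds a cumulated unit, in which C8 is doubly bonded to C12 and C12 to N2, the nitrogen bearing one hydrogen. It also holds N5, a nitrogen that carries a methyl group and an amino group. Two bonds form and one breaks. N5-C12 forms while N5-C8 breaks, and the methylated hydrazine group thereby passes from C8 to the neighbouring carbon C12. C8-C14 forms and closes a ring out of C8, C4 and C14. Around these events the drawn multiple bonds are redistributed: C12-C8 drops to a single bond, C8-C4 rises to a double bond, and C14-C4 drops to a single bond. The product has a three-membered ring with one double bond inside it and a methylene group doubly bonded to it from outside. In `[H]/[N:2]=[C:12](/[C:8]1=[CH:4][C:14]1=C)[N:5](C)N`, C12 stands outside the ring, singly bonded to C8 and to N5 and still drawn with its double bond to N2. Every hydrogen keeps its partner: the nine bonds to hydrogen of the starting molecule, two on the terminal methylene group, one on C4, one on N2, three on the methyl group and two on the amino group, are all found again in the product.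

Each barrier is counted from the minimum at the reactant end of the path; all stand at ωB97M-V/def2-TZVP on geometries from B3LYP-D3(BJ)/def2-SVP in the gas phase. A frequency calculation at B3LYP-D3(BJ)/def2-SVP gives the zero-point and thermal terms; the temperature is 298.15 K. The first reaction's barrier in kcal/mol: electronic energy 62.7; with zero-point energy 60.7; enthalpy 60.3; free energy (harmonic, 1 atm) 62.0; free energy (low modes after Grimme, 1 M) 61.4.

The second reaction starts from `C[C@@H]1[C@H:15]([C:3]#[CH:10])[C@@H:7]1C`, a cyclopropane with a substituent on each ring carbon. C15 carries the ethynyl group, in which C3 is triply bonded to C10 and C10 ends in a hydrogen, and it carries H15. C7 and the third ring carbon each carry a methyl group and one hydrogen. One bond forms and two break. C7-H15 forms and C15-H15 breaks, the hydrogen passing from one ring carbon to its neighbour. C7-C15 breaks, the very bond between these two carbons, and the ring is opened. C15-C3 rises to a double bond, and the triple bond from C3 to C10 is drawn double in the product. That product, `C[C@H]([C-:15]=[C:3]=[CH+:10])[CH2:7]C`, is an open chain. C7 has become a methylene group within an ethyl group, and the carbon that was the third ring member links it to C15 and keeps its methyl group. C15, left with two neighbours, is drawn with a negative formal charge, and C10, still bearing its hydrogen, with a positive one; the two stand at the ends of a cumulated three-carbon unit. The starting molecule has ten bonds to hydrogen: one on C10, one on each of the three ring carbons and three on each methyl group.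

For the second reaction, in kcal/mol: 66.4 in electronic energy, 63.2 with zero-point energy, 63.2 as an enthalpy, 63.4 as a free energy (harmonic, 1 atm), 63.4 as a free energy (low modes after Grimme, 1 M). From 1 atm to 1 M neither free-energy barrier moves: in each reaction one species becomes one saddle point. The low modes' treatment after Grimme moves the first reaction's barrier by -0.6 and the second's by 0.0 kcal/mol in the last step, apart from the standard state.

Side by side, the drawings have several things in common. Each reaction involves a three-membered carbon ring and a cumulated unit, and in each a group shifts between two adjacent carbons. The directions are opposed: the first reaction closes its ring and consumes two cumulated units, the allene and the one ending at nitrogen, whereas the second opens its ring and ends with a cumulated unit that was absent at the start. The migrating group is a nitrogen with its substituents in the first reaction and a single hydrogen atom in the second. The first molecule holds three nitrogen atoms, the second is a hydrocarbon, and formal charges appear in the second product alone.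

As to which atoms take part, one or more of the bonds that form or break in the second reaction end at a hydrogen atom, in the first reaction none does; both start from one molecule and end as one. For the ring closure and the ring opening the calculation finds that in electronic energy the second reaction's barrier is the higher by 3.7 kcal/mol, in free energy (low modes after Grimme, 1 M) by 2.0 kcal/mol: the gap has shrunk by 1.7 kcal/mol. Among rearrangements in which every hydrogen keeps its partner, -2.0 kcal/mol is the first reaction's zero-point step; the 5,257 reactions from one molecule with no hydrogen among the atoms whose bonds form or break have a median of -1.9, with the first tenth at -3.3 and the last at -0.8 kcal/mol: it lies between the two tenths. With H15 passing from C15 to C7, the second reaction's zero-point step, -3.2 kcal/mol, lies between the first and the last tenth of the 830 reactions from one molecule, where a hydrogen goes from carbon to carbon: median -3.7, first and last tenth -5.2 and -2.7 kcal/mol. Between the nitrogen shift and the hydrogen shift, adding zero-point energy moves the second reaction's barrier by -3.2 and the first reaction's by -2.0 kcal/mol: the second reaction's step is the lower by 1.2 kcal/mol. Counted against the nine and ten bonds to hydrogen of the drawings, above 2,500 cm-1 the first reaction has nine modes in the reactant and nine at the saddle point, the second ten and nine; in both the first count equals the number of bonds to hydrogen atoms. C15-H15 breaks and C7-H15 forms in the second reaction, and in the calculation the modes above 2,500 cm-1 move the first reaction's barrier by +0.8 and the second's by -4.6 kcal/mol: the second reaction's part is the lower by 5.4 kcal/mol; all other modes together move the first's by -2.8 and the second's by +1.4 kcal/mol. For a hydrogen shift placed next to a nitrogen shift, the zero-point step is the lower where a hydrogen is among the atoms whose bonds form or break, as in 79 of 100 pairs of this kind. The modes above 2,500 cm-1 are the stretches of the bonds to hydrogen; in the second reaction the hydrogen whose bond breaks has no such stretch at the saddle point, and that stretch's zero-point energy comes off the barrier.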